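Start with `C[C:2](=[CH2:8])[C:5](F)=[CH2:9].C1CC([CH:1]=[O:7])C1>>C[C:2]1=[C:5](F)[CH2:9][C@H:1](C2CCC2)[O:7][CH2:8]1`. The diene carries a methyl group on C2 and a fluorine on C5, its two inner carbons, while its end carbons C8 and C9 bear only hydrogen. The aldehyde carbon C1 carries a cyclobutyl group. C9-C1 and C8-O7 form, and a six-membered ring closes.

What is changed? The second member keeps this diene and takes `[O:7]=[CH:1]C(F)F` as its aldehyde. A difluoromethyl group now stands where the cyclobutyl group stood, directly on C1, an atom that gains a bond. The two fluorines sit one atom away from C1. Nothing else in the drawing differs.

What should that change do to the barrier? From the structures alone, the aldehyde would be the partner that accepts electrons from the diene. The forecaster reasoned that the cyclobutyl group would push density toward C1 and make a weaker acceptor. It reasoned that the two fluorines would pull density away and make C1 more willing to take up the diene end. It expected the difluoromethyl member to have the lower barrier and gave a figure for the gap.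

Energies are given in electronic energy at ωB97M-V/def2-TZVP//B3LYP-D3(BJ)/def2-SVP in the gas phase and a barrier is counted from the separated molecules, unless something else is named. Each member's transition state is the exo one; the endo paths are not compared here. On the order of the two members, the blind forecast that the difluoromethyl member would have the lower barrier holds: the barrier in electronic energy above the separated molecules at ωB97M-V/def2-TZVP//B3LYP-D3(BJ)/def2-SVP in the gas phase for the difluoromethyl member, 18.8 kcal/mol, is lower than that for the cyclobutyl member, 25.7 kcal/mol. The blind forecast of 4.0 kcal/mol for the gap by which the difluoromethyl member would lie below the other, both barriers taken in electronic energy above the separated molecules at ωB97M-V/def2-TZVP//B3LYP-D3(BJ)/def2-SVP in the gas phase, came out 2.9 kcal/mol too small. From one member to the other, the barrier in electronic energy above the separated molecules at ωB97M-V/def2-TZVP//B3LYP-D3(BJ)/def2-SVP in the gas phase of the cyclobutyl member lies 6.9 kcal/mol above that of the difluoromethyl member. For comparison, the barrier in electronic energy above the separated molecules at B3LYP-D3(BJ)/def2-SVP in the gas phase for the difluoromethyl member, 11.9 kcal/mol, is lower than that for the cyclobutyl member, 20.4 kcal/mol.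

What do the two transition states look like, bond by bond? Bond orders are Wiberg bond orders in the IAO basis and charges are IAO charges, at B3LYP-D3(BJ)/def2-SVP. The group was changed on C1, and C9-C1 is the new bond at that atom. One optimised structure has 2.03 Å for C9-C1 and 2.12 Å for C8-O7 at the transition state of the difluoromethyl member; the other has 2.04 Å for C9-C1 and 2.04 Å for C8-O7 at the transition state of the cyclobutyl member. The two members are about the same in the C9-C1 distance, the charge on C9, the charge on C8 and the charge on O7, all at the transition state.

The next bond to ask about is C8-O7, the one that closes on the oxygen of the aldehyde. C8-O7 at the transition state of the difluoromethyl member, 2.12 Å, is longer than that bond at the transition state of the cyclobutyl member, 2.04 Å.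

How do the two new bonds stand to each other within a member? C9-C1 is further along than C8-O7 at the transition state of the difluoromethyl member.

Where on the path do the two saddle points sit? The transition state of the difluoromethyl member is early, and the transition state of the cyclobutyl member is central.

The atom that carries the changed group comes next. The charge on C1 at the transition state of the cyclobutyl member, 0.17 e, is more positive than that at the transition state of the difluoromethyl member, 0.12 e.

Where does each step end? The reaction energy in electronic energy between the separate, relaxed molecules of the two sides at ωB97M-V/def2-TZVP//B3LYP-D3(BJ)/def2-SVP in the gas phase for the difluoromethyl member, -34.1 kcal/mol, is lower than that for the cyclobutyl member, -28.8 kcal/mol.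

Does the C8-O7 distance at the transition state go along with the barrier in this pair?

In this pair the lower barrier in electronic energy above the separated molecules at ωB97M-V/def2-TZVP//B3LYP-D3(BJ)/def2-SVP in the gas phase goes with the longer C8-O7 distance at the transition state.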